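Which bonds have to be made and broken in `CC(C)(C[CH:3](C)N)[CH:2]=[O:9]>>CC1(C)C[C:3](C)(N)[CH:2]1[OH:9]`, and between which of C3, C2, O9 and H3? This step is classed by the bonds that change in it: a carbon-carbon bond forms, a hydrogen-oxygen bond forms, a carbon-hydrogen bond breaks and a carbon-oxygen double bond becomes a single bond; the other members are steps that start from one molecule, taken from two public data sets and computed anew, that share this pattern. In the steps of one class the same bonds change and the same ones share an atom; the members have at most 10 non-hydrogen atoms.

What are you looking at? The reactant is one open-chain molecule, an aldehyde with an amino group further along its chain. C2 is the aldehyde carbon: it bears one hydrogen, carries O9 by a double bond, and is joined to a carbon with two methyl groups. That carbon is joined to a methylene group, and the methylene group is joined to C3. C3 bears a methyl group, the amino group and one hydrogen, H3. How many atoms separate the two carbons that bond to each other? Two carbon atoms along the chain: the one with the two methyl groups and the methylene carbon.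

Now take the changes one at a time. C3-C2 forms, a new bond between the carbon with the amino group and the aldehyde carbon. C3-H3 breaks. O9-H3 forms, on the oxygen of the former aldehyde. C2-O9 drops to a single bond. And what is new in the product? A ring of four carbon atoms, closed by the new bond. C3 now bears a methyl group and the amino group besides its two ring bonds, and C2 bears a hydrogen and a hydroxyl group besides its two ring bonds.

Measured from the minimum at the reactant end of the path, the two barriers share one level, B3LYP-D3(BJ)/def2-SVP, which also gave geometries and harmonic frequencies; the gas counts as ideal, 1 atm, 298.15 K; in this class one molecule passes through the saddle point. To the electronic barrier are added the changes in zero-point energy and thermal enthalpy and the entropy term, which is minus the temperature times the change in entropy. For this step the calculation gives 80.6 kcal/mol in electronic energy and 78.3 kcal/mol in free energy: its correction is -2.3 kcal/mol. 96 of this class's steps give a median correction of -2.3 kcal/mol; their middle four fifths span -3.3 kcal/mol to -1.1 kcal/mol; the step told here lies inside that range. With 2.3 kcal/mol taken off, the electronic barrier met the barrier in free energy within 1.2 kcal/mol in at least four of five counted steps; the same serves for a further step of the class. For this step the median correction gives 78.3 kcal/mol, the computed barrier 78.3 kcal/mol: a gap of 0.0 kcal/mol, inside the margin.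

How often such an estimate holds was counted on some computed cases of the class; for further cases it may hold less often.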